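`Cl/[CH:8]=[CH:7]/[CH:5]=[CH2:4].O=C/[CH:2]=[CH:1]/Cl`

What happens to the atoms when these two chlorinated molecules become one, and what does the step come to?

Look at the ring in which the bonds change: it has six atoms, C1, C2, C4, C5, C7 and C8, labelled in the reaction as drawn, `Cl/[CH:8]=[CH:7]/[CH:5]=[CH2:4].O=C/[CH:2]=[CH:1]/Cl>>O=C[C@@H:2]1[CH2:4][CH:5]=[CH:7][C@@H:8](Cl)[C@H:1]1Cl`. The step drawn here, read from left to right, is a Diels-Alder reaction.

Two molecules stand on the left. The diene `[CH2:4]=[CH:5]/[CH:7]=[CH:8]/Cl` is an open chain of four carbons, with double bonds at C4-C5 and C7-C8 and a single bond at C5-C7; C4 is a methylene end, and C8 carries a chlorine. The dienophile `O=C/[CH:2]=[CH:1]/Cl` has its double bond at C2-C1, with a chlorine on C1 and a formyl group on C2.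

One molecule stands on the right, `O=C[C@@H:2]1[CH2:4][CH:5]=[CH:7][C@@H:8](Cl)[C@H:1]1Cl`, with a six-membered carbon ring. Two bonds form: C4-C2 joins the methylene end to the carbon bearing the formyl group, and C8-C1 joins the two carbons bearing chlorine. C4-C5 drops to a single bond, C7-C8 drops to a single bond, and C2-C1 drops to a single bond. C5-C7 rises to a double bond. In the product as drawn, C1, C2 and C8 are stereocentres. The transition state is exo, with formyl as the reference group, and s-cis at the carbonyl group on C2.

Throughout this class two molecules become one; for both reaction energies the reactant side's energy is taken off the product side's: a difference between the separate, relaxed molecules of the two sides; a single level serves throughout, B3LYP-D3(BJ)/def2-SVP in the gas phase, for geometries and harmonic frequencies too. This step's reaction energy is -44.4 kcal/mol in electronic energy and -39.2 kcal/mol with zero-point energy: a correction of +5.2 kcal/mol. The correction is a change in zero-point energy, the energy that every vibration keeps even at absolute zero: where two molecules join, part of their translation and rotation turns into new vibrations, which add to the product side's zero-point energy. Across all classes, over 22,029 computed steps in which two molecules become one (none larger than 28 non-hydrogen atoms), the middle one of the corrections is +4.5 kcal/mol; four in five stay between +3.4 kcal/mol and +5.6 kcal/mol; a step of an unknown class can go by this: add 4.5 kcal/mol to its electronic reaction energy, give or take 1.1 kcal/mol. That count is mostly of cycloadditions, though, and a whole class of any kind can lie outside its margin. Set apart as this class, 4,083 counted steps show a median correction of +5.1 kcal/mol, with +3.6 kcal/mol to +5.6 kcal/mol for four in five; the step told here stands inside that range. With the class known, add 5.1 kcal/mol to a further step's electronic reaction energy to get the one with zero-point energy, with a margin of 1.5 kcal/mol, that range's farthest reach from its median; such a margin covers the correction alone and says nothing of how accurate either reaction energy is. Worked on this step, the rule by the count of molecules gives -39.9 kcal/mol; computed: -39.2 kcal/mol; 0.7 kcal/mol apart, inside the count's margin of 1.1 kcal/mol. By the class's median, -44.4 kcal/mol plus 5.1 kcal/mol, the estimate for this step is -39.3 kcal/mol: a gap of 0.1 kcal/mol to the computed -39.2 kcal/mol, inside the class's margin of 1.5 kcal/mol; of the two the class's rule lands nearer.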